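The trifluoroacetyl member: `C/[N:5]=[N+:6](\C)[N-:7]C(=O)C(F)(F)F.C[C:9](C)=[CH2:2]>>C[N:5]1[N:6](C)[N:7](C(=O)C(F)(F)F)[CH2:2][C:9]1(C)C`. The acetyl member: `CC(=O)[N-:7]/[N+:6](C)=[N:5]/C.C[C:9](C)=[CH2:2]>>CC(=O)[N:7]1[N:6](C)[N:5](C)[C:9](C)(C)[CH2:2]1`.

The two reactions shown share their class: either one, taken from left to right as drawn, is a 1,3-dipolar cycloaddition of an azimine to an alkene.

Both reactions share the same alkene and the same azimine skeleton. On the left-hand side of each stand two separate molecules. The alkene has a double bond C9-C2, with two methyl groups on C9 and with C2 as a methylene end. The azimine is an open chain of three nitrogen atoms, N5, N6 and N7, with a double bond N5-N6, a methyl group on each of N5 and N6, a positive formal charge on N6 and a negative formal charge on N7. On the right-hand side of each stands one neutral molecule, a saturated five-membered ring of N5, N6, N7, C2 and C9. The right-hand side has two bonds that the left-hand side lacks: N5-C9 forms and N7-C2 forms. N5-N6 drops to a single bond, C9-C2 drops to a single bond, and both formal charges are gone. The changed group is the acyl group on N7: its carbonyl carbon bears a trifluoromethyl group in the trifluoroacetyl member and a methyl group in the acetyl member. On the left-hand side this group sits on N7, an end of the azimine chain and an atom whose bonds change. On the right-hand side it sits on that same atom, the ring nitrogen bonded to C2. In both members the carbonyl carbon is next to N7, and the trifluoromethyl or methyl group stands one atom beyond it.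

Right-hand side less left-hand side, taken between the separate, relaxed molecules of the two sides: that is either member's reaction energy; the four numbers rest on the structures optimised in the gas phase; the level B3LYP-D3(BJ)/def2-SVP and electronic energy are common to the four reaction energies; reaction energies are ranked with their signs, the more negative being the lower, and not ranked at 1.0 kcal/mol or less apart. The reaction energies in the gas phase are -44.6 kcal/mol (the trifluoroacetyl member) and -40.2 kcal/mol (the acetyl member): a difference of 4.4 kcal/mol, and the trifluoroacetyl member lies lower. The trifluoroacetyl member's reaction energy in a conductor-like polarizable continuum model of acetonitrile amounts to -37.4 kcal/mol, the acetyl member's to -36.9 kcal/mol; the two differ by 0.5 kcal/mol: too close to call. The acetyl member's reaction energy less the trifluoroacetyl member's equals the energy of an exchange on paper, in which the acetyl member's reaction runs forwards and the trifluoroacetyl member's backwards. On going from the gas phase to the conductor-like model of acetonitrile the reaction energy of the trifluoroacetyl member shifts by +7.2 kcal/mol, the one of the acetyl member by +3.3 kcal/mol; the difference was +4.4 kcal/mol and becomes +0.5 kcal/mol: a change of 3.9 kcal/mol. From 214 reactions of this class 289 pairs were formed and counted: signs aside, the median is 6.1 kcal/mol for a reaction energy's shift and 1.0 kcal/mol for a difference's change, and 1.7 kcal/mol bounds the change in eight pairs out of ten; a lower member can be named in the gas phase in 224 pairs: in the conductor-like model of acetonitrile the same member is lower in 193, the other in 1, and the call is too close in 30; that count includes this pair. For a pair of the class that was not counted, estimate the difference in the conductor-like model of acetonitrile by the one in the gas phase; eight times out of ten the two lie within 1.7 kcal/mol; in 193 of the 224 ranked pairs the lower member stays the same; one reaction energy alone shifts by 6.1 kcal/mol in the median, at least double the 1.0 kcal/mol of a difference; agreement between the two settings is counted; the accuracy of the continuum model is a separate matter. Held against that rule, this pair's difference changes by 3.9 kcal/mol, outside the rule's 1.7 kcal/mol; the ranking that can be given in the gas phase, with the trifluoroacetyl member lower, is too close to call in the conductor-like model of acetonitrile.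

How often such an estimate holds was counted on some computed cases of the class; for further cases it may hold less often.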